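For the step `O=[C:7]=[CH:5]Cl.C1CO[CH:2]=[CH:8]C1>>O=[C:7]1[C@@H:5](Cl)[C@@H:2]2OCCC[C@H:8]12`, how far along its path does the saddle point lie, how does that go with the reaction energy, and where does this step stand among the steps of its class?

Two new bonds have to be made, C5-C2 and C7-C8. C5-C7 drops to a single bond, and C8-C2 drops to a single bond. No bond is broken outright, so every atom of the two reactants stays in the product and no fragment leaves. As drawn, from left to right, this step is a [2+2] cycloaddition of a ketene with an alkene to a cyclobutanone.

The ketene is chloroketene, `O=[C:7]=[CH:5]Cl`. Its chain runs from the oxygen through C7 to C5. C7 is the central carbon, double-bonded to the oxygen on one side and to C5 on the other, and C5 carries a chlorine atom and a hydrogen. The alkene is `[CH:8]1=[CH:2]OCCC1`, a six-membered cyclic enol ether whose ring holds one oxygen, two alkene carbons and three methylene groups. C2 and C8 are the alkene carbons. C2 carries the ring oxygen and a hydrogen, and C8 carries a ring methylene group and a hydrogen. One end of the double bond therefore stands directly on oxygen and the other on carbon.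

The drawn pairing joins the chlorine-bearing carbon of the ketene to the oxygen-bearing carbon of the alkene, and the central carbon of the ketene to the other alkene carbon. The product is `O=[C:7]1[C@@H:5](Cl)[C@@H:2]2OCCC[C@H:8]12`. Its four-membered ring consists of C7, C5, C2 and C8. C7 is now a carbonyl carbon: it keeps its oxygen and is bonded to C5 and C8. C5 still carries its chlorine atom and hydrogen, and it stands between C7 and C2. The chlorine atom and the ring oxygen thus sit on neighbouring atoms of the new ring, C5 and C2. C2 and C8 belong to both rings, so the four-membered ring is fused to the six-membered ring, which keeps its oxygen and its three methylene groups. C5, C2 and C8 are drawn as stereocentres, each with one hydrogen.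

Counted from the complex of the two partners, the energies are electronic, at B3LYP-D3(BJ)/def2-SVP in the gas phase; how far a bond has come is measured by the share made of its change in Wiberg bond order from end to end of the path. This step's barrier is 15.1 kcal/mol and its reaction energy -23.6 kcal/mol. At the saddle point C5-C2 measures 2.72 Å (bond order 0.14) and C7-C8 measures 1.79 Å (bond order 0.58). 38%: so far, on the mean, the two forming bonds have come at the saddle point; over 53 steps of the class, computed alike, the median is 41%, and the middle eight tenths run from 26% to 49%: this step lies inside that span. Of these steps the half with a reaction energy of -28.4 kcal/mol or under has its saddle points at a median of 30%, the other half at 47%: in this class the bonds have come less far at the saddle points of the more downhill steps; this step is of the less downhill half. Three classes computed alike, in the order of their median reaction energies, each with that median and with the median of how far the bonds have come at its saddle points: 205 steps of the kind a 1,3-dipolar cycloaddition of a nitrile sulfide to an alkyne: -75.4 kcal/mol, 18%; this step's own class, 53 steps: -28.4 kcal/mol, 41%; 128 steps of the kind a loss of dihydrogen from a five-membered ring (a 1,4-elimination across the ring): +10.1 kcal/mol, 47%. In 0 of every 100 steps of this step's class the bond that stands in C5-C2's place is further along at the saddle point than the one in C7-C8's, in 100 the other way round; in 0 the two are level or no call can be made; in this step C7-C8 is the further along.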